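The methoxy member: `O=[C:9]=[C:3](F)F.CO[C:8]#[CH:4]>>CO[C:8]1=[CH:4][C:9](=O)[C:3]1(F)F`

The chloro member: `O=[C:9]=[C:3](F)F.Cl[C:8]#[CH:4]>>O=[C:9]1[C:3](F)(F)[C:8](Cl)=[CH:4]1`

The pair shown is made of two reactions of a single class: from left to right as drawn, a [2+2] cycloaddition of a ketene with an alkyne to a cyclobutenone each time.

Same in both: the left-hand side holds the ketene, with two fluorines on C3 and the carbonyl carbon C9, plus a terminal alkyne whose triple bond joins C8 and C4. The right-hand side is a single molecule, a cyclobutenone with a four-membered ring. Two new bonds close that ring: C3-C8 and C9-C4. No sigma bond is lost, but the drawing changes in two places: C3-C9 drops to a single bond, and C4-C8 goes from triple to double. The one group that differs sits on C8. In the methoxy member it is a methoxy group, bonded to C8 through its oxygen; in the chloro member it is a chlorine atom. On both sides of each reaction, the group stands directly on C8, an atom whose bonds change.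

A difference of 1.0 kcal/mol or less is too close to call; above that, the lower reaction energy is the more negative or less positive one; reactants and products keep their gas-phase structures, and the solvent model is applied to these in a single-point calculation; what is compared throughout is the electronic reaction energy at B3LYP-D3(BJ)/def2-SVP; for both members the reaction energy is taken between the separate, relaxed molecules of the two sides, right-hand side less left-hand side.

In the gas phase the methoxy member shows a reaction energy of -86.3 kcal/mol, the chloro member one of -78.0 kcal/mol; the methoxy member's reaction energy is the lower of the two, by 8.3 kcal/mol.

The methoxy member has a reaction energy of -87.4 kcal/mol in a conductor-like polarizable continuum model of acetonitrile, the chloro member one of -79.2 kcal/mol, so that the methoxy member lies 8.2 kcal/mol lower.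

On paper, the chloro member's reaction forwards and the methoxy member's backwards add up to an exchange, whose energy is the chloro member's reaction energy less the methoxy member's.

From the gas phase to the conductor-like model of acetonitrile, -1.1 kcal/mol is the shift of the methoxy member's reaction energy and -1.2 kcal/mol that of the chloro member's; the difference between the two changes by 0.1 kcal/mol, from +8.3 kcal/mol to +8.2 kcal/mol.

For this class the count runs over 63 pairs, which draw on 55 reactions: signs aside, the median is 0.8 kcal/mol for a reaction energy's shift and 0.6 kcal/mol for a difference's change, and 1.8 kcal/mol bounds the change in eight pairs out of ten; ranking is possible in the gas phase for 57 pairs: in the conductor-like model of acetonitrile the ranking comes out the same in 54, opposite in none, too close to call in 3; this pair was itself counted.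

For one more pair from the class, estimate the difference in the conductor-like model of acetonitrile by the one in the gas phase; eight times out of ten the two lie within 1.8 kcal/mol; the ranking is kept in 54 of 57 ranked pairs; one reaction energy alone shifts by 0.8 kcal/mol in the median, more than the 0.6 kcal/mol of a difference but short of double; agreement between the two settings is counted; the accuracy of the continuum model is a separate matter.

For this pair the rule is off by 0.1 kcal/mol, a miss within the 1.8 kcal/mol that covers eight pairs in ten; the ranking is the same both times: the methoxy member lies lower in the gas phase and in the conductor-like model of acetonitrile.

How often such an estimate holds was counted on some computed cases of the class; for further cases it may hold less often.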